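Both reactants, `C[C:2]1=[CH:6][O:8][C@@H:3]1c1ccc([N+](=O)[O-])cc1` and `C[C:2]1=[CH:6][O:8][C@@H:3]1C(C)(C)C`, are four-membered rings that contain one oxygen atom and one carbon-carbon double bond. In each of them O8 is bonded to C6 and to C3, C6 carries a hydrogen and is double-bonded to C2, and C2 carries a methyl group and is bonded to C3. The two reactants differ in one group only, the one on C3: a 4-nitrophenyl group in one member and a tert-butyl group in the other. One bond breaks, O8-C3. C2-C3 rises to a double bond, O8-C6 rises to a double bond and C6-C2 drops to a single bond. The varied group sits directly on a reacting atom: C3 is saturated in the ring and carries a double bond to C2 in the open-chain products.

From these structures the forecaster reasoned that the aryl ring on C3 could conjugate with the C2-C3 double bond as it develops. It reasoned that this conjugation would favour the transition state over the reactant, because a saturated C3 would offer the ring nothing to delocalize into. The forecaster expected the nitro group to trim that help, and it reasoned that some delocalization would remain. The forecaster assumed that the tert-butyl group would offer no conjugation, and it judged that its other effects would be minor next to an aryl ring. The forecaster concluded that the 4-nitrophenyl member would have the lower barrier, and it expected a moderate margin between the two.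

The level is ωB97M-V/def2-TZVP//B3LYP-D3(BJ)/def2-SVP in the gas phase and the energies are given in electronic energy, unless something else is named; a barrier is counted from the reactant at its lowest located minimum. The blind forecast that the 4-nitrophenyl member would have the lower barrier holds: the barrier in electronic energy above the reactant at its lowest located minimum at ωB97M-V/def2-TZVP//B3LYP-D3(BJ)/def2-SVP in the gas phase for the 4-nitrophenyl member, 25.9 kcal/mol, is lower than that for the tert-butyl member, 28.6 kcal/mol. For the size of the gap, the blind forecast of 3.0 kcal/mol for the gap by which the 4-nitrophenyl member would lie below the other, both barriers taken in electronic energy above the reactant at its lowest located minimum at ωB97M-V/def2-TZVP//B3LYP-D3(BJ)/def2-SVP in the gas phase, came out 0.3 kcal/mol too large, which counts as a hit. Put as one difference between the members, the barrier in electronic energy above the reactant at its lowest located minimum at ωB97M-V/def2-TZVP//B3LYP-D3(BJ)/def2-SVP in the gas phase of the 4-nitrophenyl member lies 2.7 kcal/mol below that of the tert-butyl member.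

The two transition states come next. The bond orders are of Wiberg's kind, in the IAO basis and the charges are IAO charges, at B3LYP-D3(BJ)/def2-SVP. The transition state is central in both members. The first bond to ask about is the one that joins the varied carbon to oxygen. It is O8-C3, the one bond that breaks in this step. In the optimised structures, O8-C3 at the transition state of the tert-butyl member, 2.02 Å, is longer than that bond at the transition state of the 4-nitrophenyl member, 1.98 Å. The charges at both ends of that bond are the next thing to compare. On the carbon that carries the varied group, the charge on C3 at the transition state of the 4-nitrophenyl member, 0.06 e, is more negative than that at the transition state of the tert-butyl member, 0.10 e. On the oxygen at the other end, the charge on O8 at the transition state of the 4-nitrophenyl member, -0.42 e, is more positive than that at the transition state of the tert-butyl member, -0.45 e.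

The step ends in the open-chain carbonyl compounds `C/C(C=O)=C\c1ccc([N+](=O)[O-])cc1` and `C/C(C=O)=C\C(C)(C)C`. For the whole step from ring to open chain, the reaction energy in electronic energy between the separate, relaxed molecules of the two sides at ωB97M-V/def2-TZVP//B3LYP-D3(BJ)/def2-SVP in the gas phase for the tert-butyl member, -18.1 kcal/mol, is higher than that for the 4-nitrophenyl member, -23.0 kcal/mol. A last comparison takes up the two barriers once more: the barrier in electronic energy above the reactant at its lowest located minimum at B3LYP-D3(BJ)/def2-SVP in the gas phase for the 4-nitrophenyl member, 21.5 kcal/mol, is lower than that for the tert-butyl member, 25.6 kcal/mol.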